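`C[C:1]1=[CH:9][CH:5]=[CH:4]C1.FC(F)(F)[CH:8]=[O:2]>>C[C@@:1]12C[C@@H:4]([CH:5]=[CH:9]1)[O:2][C@@H:8]2C(F)(F)F`

`N#C[C:1]1=[CH:9][CH:5]=[CH:4]C1.FC(F)(F)[CH:8]=[O:2]>>N#C[C@:1]12C[C@H:4]([CH:5]=[CH:9]1)[O:2][C@H:8]2C(F)(F)F`

The two reactions shown share their class: either one, taken from left to right as drawn, is a hetero-Diels-Alder reaction of a diene with a heterodienophile.

The methyl member and the cyano member share one partner and one set of changing bonds. On the left-hand side of each stands a five-membered carbon ring with the double bonds C1-C9 and C5-C4, closed by a methylene carbon between C4 and C1. Beside it stands the aldehyde with a trifluoromethyl group on its carbonyl carbon C8 and with O2 as its carbonyl oxygen. On the right-hand side of each stands one bridged bicyclic molecule, an ether with O2 between C8 and C4. Two bonds form, C1-C8 and C4-O2, and the left-hand side has neither of them. No link between two atoms is gone outright: C8-O2, C1-C9 and C5-C4 each drop to a single bond, while C9-C5 rises to a double bond. The changed group is the substituent on C1: a methyl group in the methyl member, a cyano group in the cyano member. On the left-hand side it stands on C1, one end of the C1-C9 double bond. On the right-hand side it stands on the same atom, now the ring carbon joined to C8 by the new bond.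

Only the level changes; the reaction energies stay electronic and in the gas phase; lower means further towards the negative; at 1.0 kcal/mol or less apart, two reaction energies are too close to call; a reaction energy is, for both members, the difference between the separate, relaxed molecules of the two sides, left-hand side subtracted from right-hand side; the four numbers rest on the structures optimised at B3LYP-D3(BJ)/def2-SVP. At B3LYP/def2-SVP the reaction energy of the methyl member is -11.0 kcal/mol and that of the cyano member -3.6 kcal/mol; the difference comes to 7.4 kcal/mol, and the lower value belongs to the methyl member. The methyl member has a reaction energy of -18.6 kcal/mol at B3LYP-D3(BJ)/def2-SVP, the cyano member one of -11.1 kcal/mol: a difference of 7.5 kcal/mol, and the methyl member lies lower. Subtracting the methyl member's reaction energy from the cyano member's gives the energy of a formal exchange: the cyano member's reaction forwards, the methyl member's backwards. From B3LYP/def2-SVP to B3LYP-D3(BJ)/def2-SVP, -7.6 kcal/mol is the shift of the methyl member's reaction energy and -7.5 kcal/mol that of the cyano member's; with its sign, the difference is +7.4 kcal/mol before and +7.5 kcal/mol after the change, 0.1 kcal/mol apart. The count for this class covers 1,499 pairs built from 1,358 reactions: one reaction energy shifts by 6.8 kcal/mol and a pair's difference by 0.4 kcal/mol (median sizes); in eight pairs out of ten the difference changes by 1.3 kcal/mol at most; ranking is possible at B3LYP/def2-SVP for 1,148 pairs: at B3LYP-D3(BJ)/def2-SVP the ranking comes out the same in 1,013, opposite in 6, too close to call in 129; this pair was itself counted for the class. In the case of one more pair from this class, no correction is applied: the difference at B3LYP/def2-SVP is taken over at B3LYP-D3(BJ)/def2-SVP, and eight times out of ten that misses by 1.3 kcal/mol or less; the ranking is kept in 1,013 of 1,148 ranked pairs; for a single reaction energy the median shift is 6.8 kcal/mol: at least twice a difference's 0.4 kcal/mol; the 1.3 kcal/mol reflects how the differences scatter, not how accurate either level is. Carried over unchanged, this pair's difference would be off by 0.1 kcal/mol, within the 1.3 kcal/mol allowed; at B3LYP/def2-SVP as at B3LYP-D3(BJ)/def2-SVP, the lower reaction energy belongs to the methyl member.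

How often such an estimate holds was counted on some computed cases of the class; for further cases it may hold less often.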